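Two methyl groups sit next to the reacting atoms in `C/[N:2]=[C:1](\C)[O:3][c:7]1ccccc1C(F)F>>C[N:2]([C:1](C)=[O:3])[c:7]1ccccc1C(F)F`: one on N2 and one on C1. On the left, C1 is joined to N2 by a double bond and to O3 by a single bond. O3 carries the ring through C7, and the ring position next to C7 bears the difluoromethyl group. On the right, N2 holds C1, C7 and its methyl group, and O3 is double-bonded to C1. As drawn, C7-N2 forms and C7-O3 breaks, while O3-C1 rises to a double bond and C1-N2 drops to a single bond. The step drawn here, read from left to right, is a Chapman rearrangement.

The forecaster pictured the lone pair of N2 attacking C7 as the bond to O3 was lost. The forecaster reasoned that the difluoromethyl group would pull density out of the ring and help carry the negative charge building there. It reasoned that this should lower the barrier. The forecaster judged that the geometry around N2, C1, O3 and C7 would work against the step. The weak nucleophilicity of an imine nitrogen and the disturbance of the ring at C7 should do the same. From these opposing influences the forecaster inferred a value for the barrier. The forecaster expected the product to lie below the reactant and reasoned that the transition state should not be late. It concluded that the geometry would place the transition state at the centre. The forecaster expected C7-N2 to change before C7-O3. It expected a single stage through one transition state, with no discrete intermediate.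

For the energies that follow, barriers are counted from the minimum at the reactant end of the path; unless something else is named they are given in electronic energy, in the gas phase, at B3LYP-D3(BJ)/def2-SVP. Throughout, by bond order is meant the Wiberg bond order in the IAO basis.

The two bonds to watch at C7 are C7-N2 and C7-O3. At 3% of the stretch of the path in which the bonds change the electronic energy at B3LYP-D3(BJ)/def2-SVP in the gas phase is 19.0 kcal/mol above the minimum at the reactant end of the path, with C7-N2 at 2.20 Å (bond order 0.07), C7-O3 at 1.43 Å (0.93).

Where does the transition state lie? The transition state comes at 46% of the stretch of the path in which the bonds change. Back at C7, at 46% of the stretch of the path in which the bonds change the electronic energy at B3LYP-D3(BJ)/def2-SVP in the gas phase is 37.9 kcal/mol above the minimum at the reactant end of the path, with C7-N2 at 1.80 Å (bond order 0.53), C7-O3 at 1.67 Å (0.61). The blind forecast that the transition state would be central holds: judged by how far the bond changes have come at the transition state, 46% on average (under 40% early, over 60% late), the transition state is central; the per cent of the stretch says where it lies on the way, which is another measure.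

The height of the climb comes out as a barrier in electronic energy above the minimum at the reactant end of the path at ωB97M-V/def2-TZVP//B3LYP-D3(BJ)/def2-SVP in the gas phase that comes to 38.8 kcal/mol, beside a barrier in electronic energy above the minimum at the reactant end of the path at B3LYP-D3(BJ)/def2-SVP in the gas phase that comes to 37.9 kcal/mol. The blind forecast of 37.0 kcal/mol for the barrier in electronic energy above the minimum at the reactant end of the path at B3LYP-D3(BJ)/def2-SVP in the gas phase was 0.9 kcal/mol too low, which counts as a hit.

Do C7-N2 and C7-O3 change together or one after the other? The blind forecast that C7-N2 would change before C7-O3 along the path has the numbers leaning in its favour: the bond orders at the transition state put C7-N2 ahead, though the lead is not wide enough on every measure for a firm call.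

On the form of the path, the forecast that the path would run in one stage holds: the path runs in one stage.

At 46% of the stretch of the path in which the bonds change the path is not yet at its end: the energy there lies 57.4 kcal/mol above the minimum at the product end of the path. The path carries a -19.5 kcal/mol reaction energy in electronic energy between the minima at the two ends of the path at B3LYP-D3(BJ)/def2-SVP in the gas phase.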